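`CC[N:4]=[N+:3]=[N-:7].c1cc([C:9]#[CH:8])ccn1>>CC[n:4]1[n:3][n:7][c:9](-c2ccncc2)[cH:8]1`

`CS(=O)(=O)[N:4]=[N+:3]=[N-:7].c1cc([C:9]#[CH:8])ccn1>>CS(=O)(=O)[n:4]1[n:3][n:7][c:9](-c2ccncc2)[cH:8]1`

The pair shown is made of two reactions of a single class: each time, from left to right as drawn, a 1,3-dipolar cycloaddition of an azide to an alkyne.

One group separates the two reactions: the azide of the ethyl member bears an ethyl group on N4, and the azide of the methylsulfonyl member bears a methylsulfonyl group there, attached through its sulfur atom. Each left-hand side holds two separate molecules. The azide is a chain of three nitrogens, N4, N3 and N7, drawn with a formal positive charge on N3 and a formal negative charge on N7. Its partner, identical in both members, is a pyridine ring with a terminal alkyne at the position opposite the ring nitrogen: C9 stands on the ring, and C8 is the alkyne end that carries hydrogen. Each right-hand side holds one molecule, with a new five-membered ring of three nitrogens and two carbons, in the sequence N4, N3, N7, C9, C8. Two bonds form in both members: N4-C8 and N7-C9. No connection between atoms is broken. C8-C9, a triple bond on the left-hand side, is a bond of the ring on the right-hand side, and N3-N7 belongs to the ring as well. The changed group stands directly on N4, an atom that receives a new bond: on the left-hand side N4 is the end of the azide chain, and on the right-hand side it is the ring nitrogen bonded to N3 and C8.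

Two reaction energies within 1.0 kcal/mol of each other are too close to call; otherwise the more negative one is named as the lower; the same structures, optimised at B3LYP-D3(BJ)/def2-SVP, are used for both kinds of energy, and the harmonic frequencies come from that level; a reaction energy is, for both members, the difference between the separate, relaxed molecules of the two sides, left-hand side subtracted from right-hand side; the level B3LYP-D3(BJ)/def2-SVP and the gas phase are common to the four reaction energies; in the free energies the temperature is 298.15 K and each molecule is an ideal gas at 1 atm; two molecules end as one in both reactions: translation and rotation are given up for vibration, a loss of entropy that the free energy counts and the electronic energy does not.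

For the reaction energy in electronic energy the calculation returns -76.9 kcal/mol for the ethyl member and -68.8 kcal/mol for the methylsulfonyl member; the difference comes to 8.1 kcal/mol, and the lower value belongs to the ethyl member.

The ethyl member's reaction energy in free energy amounts to -59.7 kcal/mol, the methylsulfonyl member's to -51.1 kcal/mol; the two differ by 8.6 kcal/mol, with the ethyl member the lower.

The difference, the methylsulfonyl member's reaction energy less the ethyl member's, is what a formal exchange would cost or give: the methylsulfonyl member's reaction forwards together with the ethyl member's backwards.

The ethyl member's reaction energy shifts by +17.2 kcal/mol between electronic energy and free energy; the methylsulfonyl member's shifts by +17.7 kcal/mol; the difference was +8.1 kcal/mol and becomes +8.6 kcal/mol: a change of 0.5 kcal/mol.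

For 697 counted pairs from 504 reactions of the class, by size, reaction energies shift by 18.2 kcal/mol in the median and differences change by 0.4 kcal/mol; eight in ten differences change by no more than 0.8 kcal/mol; of 438 pairs with a lower member in electronic energy, that member is still the lower in free energy in 377, the other one in none, and the call is too close in 61; this pair was itself counted for the class.

If a pair is a new one of this class, the difference in electronic energy is kept as the estimate in free energy, with 0.8 kcal/mol either way covering eight cases out of ten; of the 438 ranked pairs the ranking survives in 377; for a single reaction energy the median shift is 18.2 kcal/mol: at least twice a difference's 0.4 kcal/mol; what is measured is the change of the kind of energy, not the error of the harmonic treatment.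

For this pair the rule is off by 0.5 kcal/mol, a miss within the 0.8 kcal/mol that covers eight pairs in ten; the ranking is the same both times: the ethyl member lies lower in electronic energy and in free energy.

How often such an estimate holds was counted on some computed cases of the class; for further cases it may hold less often.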